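Start with the groups on and next to the reacting atoms in `C=[C:1]1CC(=O)[C:9]1(O)/[CH:5]=[N:3]/O>>C=[C:1]1CC(=O)[C:9](O)=[CH:5][N:3]1O`. Steps of two public data sets, computed anew, with the same pattern of forming, breaking and order-changing bonds between the same elements make up its class. The reactant `C=[C:1]1CC(=O)[C:9]1(O)/[CH:5]=[N:3]/O` is a cyclobutanone: a four-membered carbon ring made of C1, a ring methylene, the ketone carbon and C9, with C9 bonded to C1 to close it. C1 carries a double bond to a terminal methylene outside the ring, and its two ring neighbours are the ring methylene and C9. C9 stands next to the ketone carbon and bears a hydroxyl group and the side chain, so it has four bonds to heavy atoms and no hydrogen. That side chain is an oxime: C5 bears one hydrogen and a double bond to N3, and N3 bears a hydroxyl group. N3 and C1 are not bonded in the reactant; C5 and C9 lie between them. The ketone carbonyl and the ring methylene stand outside the bonds that change, and neither side of the drawing has a formal charge. Four bonds change among C1, C9, C5 and N3. C9-C1 breaks, which opens the four-membered ring between its two substituted carbons. N3-C1 forms, so C1 ends up bonded to nitrogen in place of C9. N3-C5 drops to a single bond and C9-C5 rises to a double bond. No hydrogen changes its atom. At the saddle point the reacting atoms form a ring of four atoms. New in the product `C=[C:1]1CC(=O)[C:9](O)=[CH:5][N:3]1O` is a six-membered ring that holds N3, which bears its hydroxyl group between C1 and C5, and an enol, with the hydroxyl group of C9 now on a ring double bond. Geometries from B3LYP-D3(BJ)/def2-SVP; on them electronic energies in the gas phase, barriers from the minimum at the reactant end of the path. This step's barrier reads 50.9 kcal/mol at B3LYP/def2-SVP and 50.0 kcal/mol at B3LYP-D3(BJ)/def2-SVP, a move by -0.9 kcal/mol. That move has a median of -0.1 kcal/mol in its class (282 steps computed alike) and runs from -0.8 kcal/mol to +0.5 kcal/mol in eight of ten: this step lies under the lower end of that span. A small median move, -0.1 kcal/mol: what counts on a next step of this class computed alike is the allowance, 0.7 kcal/mol around the barrier at B3LYP/def2-SVP with the median added: it held in eight of ten or more of these steps. For this step the sum is 50.8 kcal/mol and the barrier at B3LYP-D3(BJ)/def2-SVP 50.0 kcal/mol: 0.8 kcal/mol apart, outside the allowance; taken as it is, the barrier at B3LYP/def2-SVP misses that at B3LYP-D3(BJ)/def2-SVP by 0.9 kcal/mol; this step is one of the 282 steps counted. B3LYP-D3(BJ)/def2-SVP puts this step's barrier too low: on the same geometries ωB97M-V/def2-TZVP gives 58.7 kcal/mol.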